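`O=[C:5]1[CH2:1][CH:7]=[CH:3][CH2:2][O:8]1>>O=[C:5]=[O:8].[CH2:1]=[CH:7][CH:3]=[CH2:2]`

`O=[C:5]1[CH2:1][C:7](c2cc(F)cc(F)c2)=[CH:3][CH2:2][O:8]1>>O=[C:5]=[O:8].Fc1cc(F)cc([C:7](=[CH2:1])[CH:3]=[CH2:2])c1`

One class holds both reactions shown: taken from left to right as drawn, either one is a retro-hetero-Diels-Alder loss of carbon dioxide from a 3,6-dihydro-2-pyranone to a diene.

Same in the hydrogen member and the 3,5-difluorophenyl member: one six-membered ring on the left-hand side, with one oxygen in the ring and a carbonyl group, and two molecules on the right-hand side, carbon dioxide and a diene. Walking round the ring by labels: C5 carries the carbonyl oxygen and is joined to C1 and O8; C1 is joined to C7; C7 is double-bonded to C3; C3 is joined to C2; C2 closes the ring at O8.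

Gone on the right-hand side: C1-C5 and C2-O8, two broken bonds, and the ring with them. C5 and O8 are now the carbon and one oxygen of carbon dioxide, where O8-C5 rises to a double bond. C1, C7, C3 and C2 make up the diene: C1-C7 rises to a double bond, C3-C2 rises to a double bond, and C7-C3 drops to a single bond.

The one change between the members is the group on C7: hydrogen in one, 3,5-difluorophenyl in the other. On the left-hand side it stands on a ring carbon of the double bond, next to C1. On the right-hand side it stands on C7 as an inner carbon of the diene. Either way, the group sits directly on an atom whose bonds change, and its two fluorines are further off, on its phenyl ring.

Lower means more negative or less positive, and a lower member is named only where the two differ by more than 1.0 kcal/mol; structures are not part of the comparison: reactants and products are the gas-phase ones in both media; the reaction energies compared are electronic ones, from the single level B3LYP-D3(BJ)/def2-SVP; for both members the reaction energy is taken between the separate, relaxed molecules of the two sides, right-hand side less left-hand side.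

In the gas phase the reaction energy of the hydrogen member is 1.4 kcal/mol and that of the 3,5-difluorophenyl member 3.9 kcal/mol; the hydrogen member's reaction energy is the lower of the two, by 2.5 kcal/mol.

Taken in a conductor-like polarizable continuum model of acetonitrile, the reaction energy is 5.1 kcal/mol in the hydrogen member's case and 8.4 kcal/mol in the 3,5-difluorophenyl member's: a difference of 3.3 kcal/mol, and the hydrogen member lies lower.

The difference, the 3,5-difluorophenyl member's reaction energy less the hydrogen member's, is what a formal exchange would cost or give: the 3,5-difluorophenyl member's reaction forwards together with the hydrogen member's backwards.

As the medium changes, the hydrogen member's reaction energy shifts by +3.7 kcal/mol, the 3,5-difluorophenyl member's by +4.5 kcal/mol; with its sign, the difference is +2.5 kcal/mol before and +3.3 kcal/mol after the change, 0.8 kcal/mol apart.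

In this class, where 300 pairs of 247 reactions are counted, signs aside, the median is 3.2 kcal/mol for a reaction energy's shift and 0.5 kcal/mol for a difference's change, and 1.0 kcal/mol bounds the change in eight pairs out of ten; a lower member can be named in the gas phase in 215 pairs: in the conductor-like model of acetonitrile the same member is lower in 198, the other in 1, and the call is too close in 16; this pair was itself counted.

Looking ahead to the next pair of this class, no correction is applied: the difference in the gas phase is taken over in the conductor-like model of acetonitrile, and eight times out of ten that misses by 1.0 kcal/mol or less; in 198 of the 215 ranked pairs the lower member stays the same; for a single reaction energy the median shift is 3.2 kcal/mol, two times the difference's 0.5 kcal/mol or more; the counts compare one setting with the other and give no verdict on the continuum model.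

Held against that rule, this pair's difference changes by 0.8 kcal/mol, within the rule's 1.0 kcal/mol; the hydrogen member stays the lower member, in the gas phase and in the conductor-like model of acetonitrile.

How often such an estimate holds was counted on some computed cases of the class; for further cases it may hold less often.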